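The ring in which the bonds change at the saddle point of `C=[C:8]=[CH:3][CH2:2][CH2:1][CH:4]=[CH2:7]>>C=[C:8]([CH:3]=[CH2:2])[CH2:7][CH:4]=[CH2:1]` holds six atoms, C8, C3, C2, C1, C4 and C7, and its shape is a boat. The reactant `C=[C:8]=[CH:3][CH2:2][CH2:1][CH:4]=[CH2:7]` is an open chain of seven carbons with an unsaturated group at each end. One end is an allene: an unlabelled terminal methylene carbon, the central carbon C8, and C3, which bears one hydrogen. The other end is a vinyl group, with C4 bearing one hydrogen and C7 as its terminal methylene carbon. Two methylene groups, C2 and C1, link these ends through a single bond. Read from C8 to C7, the chain is a run of six carbons, with a double bond at each end of it and C2-C1 in the middle. The double bond from C8 to the unlabelled methylene lies outside this run, and the product still shows it. The two ends of the run, C8 and C7, are the atoms that meet: C8-C7 forms. C2-C1 breaks in the same step. C8-C3 drops to a single bond and C4-C7 drops to a single bond, and C3-C2 rises to a double bond and C1-C4 rises to a double bond. The product `[CH2:1]=[CH:4][CH2:7][C:8](=C)[CH:3]=[CH2:2]` is branched at C8, which carries the unlabelled methylene by its double bond, a vinyl group made of C3 and C2, and an allyl group attached through C7. The methylene, C8, C3 and C2 make up a conjugated diene, and C7, C4 and C1 make up the allyl group, with C1 at its terminus. All structures are neutral, and each carbon keeps the hydrogens it has in the reactant. How high is the barrier to this shift of bonds? Each number in a solvent rests on single points at the gas-phase geometries, in electronic energy at B3LYP-D3(BJ)/def2-SVP, and is set against the gas phase; the barrier is counted from the minimum at the reactant end of the path; up to 0.5 kcal/mol counts as about the same. The calculation gives this step a barrier of 39.5 kcal/mol in the gas phase. In the conductor-like model acetonitrile leaves the barrier unchanged to the tenth of a kcal/mol and toluene leaves it unchanged to the tenth of a kcal/mol: both count as about the same as in the gas phase. In SMD acetonitrile raises the barrier by 0.3 kcal/mol and toluene raises it by 0.5 kcal/mol: both count as about the same as in the gas phase. For each solvent the two continuum models, the conductor-like one and SMD, give barriers within 0.5 kcal/mol of each other. Charges are IAO charges. The labelled atoms are the six carbons of the run from C8 to C7 in the reactant as drawn, and at them C8-C7 forms, C2-C1 breaks, C3-C2 and C1-C4 rise to double bonds, and C8-C3 and C4-C7 drop to single bonds. Signs aside, the labelled atoms bear about as much charge at the transition state as at the reactant end of the path. Of every 100 steps computed alike whose labelled atoms bear about as much charge, signs aside, at the transition state, acetonitrile in the conductor-like model lowers the barrier in 51, leaves it about the same in 33 and raises it in 16: this step is one of the 33 with about the same barrier; in SMD acetonitrile leaves this step's barrier about the same.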